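In `Br[C:5]#[N+:4][O-:3]` the carbon C5 carries a bromine atom and is triply bonded to N4, which bears the formal positive charge; the terminal oxygen O3 bears the negative one. In `COC(=O)[C:2](Br)=[CH2:9]` the alkene carbon C2 carries both a bromine atom and the methyl ester group, while C9 is an unsubstituted methylene end. The product `COC(=O)[C@@:2]1(Br)[O:3][N:4]=[C:5](Br)[CH2:9]1` shows how the two molecules join. C5-C9 forms and O3-C2 forms, so the oxygen ends up on the carbon that holds bromine and ester, and the methylene carbon ends up beside the brominated carbon of the other partner. As drawn, C5-N4 drops to a double bond and C9-C2 drops to a single bond. The product contains a five-membered ring, and C2 has become a stereocentre with four different neighbours. At the saddle point the reacting atoms form a ring of five atoms, and the ester carbonyl group is s-cis to the reacting C9-C2 double bond.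

How high does this saddle point lie above the two free molecules, and how does the answer depend on the level chosen for the energy? A convention is needed before any energy is quoted: the level is B3LYP-D3(BJ)/def2-SVP in the gas phase and the energies are given in electronic energy, unless something else is named; a barrier is counted from the separated molecules. The saddle point and the minima on both sides were optimised at this level, and every other level enters as a single point on those structures. For the geometry's own level the result is a barrier of 3.0 kcal/mol in electronic energy above the separated molecules at B3LYP-D3(BJ)/def2-SVP in the gas phase. With the dispersion term left out, the same structures yield a barrier of 9.9 kcal/mol in electronic energy above the separated molecules at B3LYP/def2-SVP//B3LYP-D3(BJ)/def2-SVP in the gas phase. Next in the list of basis sets comes a barrier of 1.1 kcal/mol in electronic energy above the separated molecules at B3LYP-D3(BJ)/6-31G(d)//B3LYP-D3(BJ)/def2-SVP in the gas phase. The triple-zeta basis set leads to a barrier of 5.2 kcal/mol in electronic energy above the separated molecules at B3LYP-D3(BJ)/def2-TZVP//B3LYP-D3(BJ)/def2-SVP in the gas phase. Two further levels complete the list: one provides a barrier of 7.2 kcal/mol in electronic energy above the separated molecules at M06-2X/6-31G(d)//B3LYP-D3(BJ)/def2-SVP in the gas phase. The other provides a barrier of 5.3 kcal/mol in electronic energy above the separated molecules at PBE0-D3(BJ)/def2-TZVP//B3LYP-D3(BJ)/def2-SVP in the gas phase.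

How much energy is set free once the ring has closed? The calculation finds a reaction energy of -49.8 kcal/mol in electronic energy between the separate, relaxed molecules of the two sides at B3LYP-D3(BJ)/def2-SVP in the gas phase. The single point with the triple-zeta basis set has a reaction energy of -47.5 kcal/mol in electronic energy between the separate, relaxed molecules of the two sides at B3LYP-D3(BJ)/def2-TZVP//B3LYP-D3(BJ)/def2-SVP in the gas phase.

What remains are the shifts against the geometry's own level, taken in the same order. As for dispersion, at B3LYP-D3(BJ)/def2-SVP, in electronic energy, the D3(BJ) dispersion term lowers the barrier, counted from the separated molecules, by 6.9 kcal/mol. Going from B3LYP-D3(BJ)/def2-SVP to B3LYP-D3(BJ)/6-31G(d)//B3LYP-D3(BJ)/def2-SVP, in electronic energy in the gas phase, lowers the barrier, counted from the separated molecules, by 1.9 kcal/mol. Going from B3LYP-D3(BJ)/def2-SVP to B3LYP-D3(BJ)/def2-TZVP//B3LYP-D3(BJ)/def2-SVP, in electronic energy in the gas phase, raises the barrier, counted from the separated molecules, by 2.2 kcal/mol. Going from B3LYP-D3(BJ)/def2-SVP to M06-2X/6-31G(d)//B3LYP-D3(BJ)/def2-SVP, in electronic energy in the gas phase, raises the barrier, counted from the separated molecules, by 4.2 kcal/mol. Going from B3LYP-D3(BJ)/def2-SVP to PBE0-D3(BJ)/def2-TZVP//B3LYP-D3(BJ)/def2-SVP, in electronic energy in the gas phase, raises the barrier, counted from the separated molecules, by 2.3 kcal/mol. Outside that comparison, ωB97M-V/def2-TZVP, which benchmarks usually find more accurate, gives this step a reaction energy of -57.3 kcal/mol on the same geometries.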